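Which bonds have to be made and broken in `CC(C)(C)[C:9](/[CH:1]=[CH:3]\[CH:8]=[CH:5]\C)=[C:7]=O>>CC(C)(C)[C:9]1=[CH:1][CH:3]=[CH:8][C@H:5](C)[C:7]1=O`, and what stands on each side of the arrow?

The step drawn here, read from left to right, is a six-electron ring closure of a dienylketene to a cyclohexa-2,4-dienone.

C7-C5 forms, and it is the one new bond between atoms of the product side, joining the ketene carbon C7 to the carbon C5 at the far end of the chain. C7-C9 drops to a single bond, C1-C3 drops to a single bond and C8-C5 drops to a single bond. C9-C1 rises to a double bond and C3-C8 rises to a double bond. Nothing is broken outright: what is given up is the second bond of each of three double bonds.

The reactant is an open-chain molecule in which C7 is doubly bonded to oxygen and to C9. A tert-butyl group sits on C9, and a methyl group and one hydrogen sit on C5. The drawing places C9 and C8 on the same side of C1-C3, and C3 and the methyl group on opposite sides of C8-C5.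

The product is a ketone whose ring has six carbon atoms. C7 is its carbonyl carbon, and C5 is a stereocentre, drawn as one configuration, with the new bond as its fourth.

In this class one molecule becomes another; each reaction energy is the difference between the reactant and the product, each at its lowest located minimum: what the product side has, less what the reactant side has; energies, geometries and harmonic frequencies alike come from B3LYP-D3(BJ)/def2-SVP, gas phase.

This step's reaction energy is -25.9 kcal/mol in electronic energy and -23.5 kcal/mol with zero-point energy: a correction of +2.4 kcal/mol.

The correction is a change in zero-point energy, the energy that every vibration keeps even at absolute zero: as many molecules leave as entered, and what changes is how stiff the vibrations are.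

Whatever the class, over 14,077 computed steps in which one molecule becomes another, the largest with 26 non-hydrogen atoms, the median of the corrections is 0.0 kcal/mol and four in five fall between -0.9 kcal/mol and +1.8 kcal/mol; a step of an unknown class can go by its electronic reaction energy alone, give or take 1.8 kcal/mol.

+1.8 kcal/mol is the median correction of 127 counted steps of this one class; four in five of them lie from +1.6 kcal/mol to +2.3 kcal/mol; the step told here stands over that range.

To estimate the reaction energy with zero-point energy of a further step of this class, add 1.8 kcal/mol to its electronic reaction energy and allow 0.5 kcal/mol (how far that range reaches from its median); it is the correction's spread that the margin measures: how accurate the reaction energy is at this level is another matter.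

This step by the coarser rule: -25.9 kcal/mol unchanged, against -23.5 kcal/mol from the calculation, a gap of 2.4 kcal/mol, outside that rule's margin of 1.8 kcal/mol.

With the class's median instead, -25.9 kcal/mol plus 1.8 kcal/mol makes -24.1 kcal/mol, 0.6 kcal/mol away from the computed -23.5 kcal/mol, outside the class's margin of 0.5 kcal/mol; the nearer estimate is the class's.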